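In `C/[CH:5]=[CH:9]/[CH2:1][SiH2:6]c1ccncc1>>C[C@@H:5]([CH:9]=[CH2:1])[SiH2:6]c1ccncc1`, the bond to be made is Si6-C5 and the bond to be broken is Si6-C1. As drawn, from left to right, this step is a 1,3-silyl shift of an allylsilane. The reactant is a chain of four carbon atoms with silicon on one end. C1 is a methylene carbon with two hydrogens, bonded to Si6 and to C9. C9 and C5 are the two alkene carbons, each with one hydrogen. C5 also carries the methyl group, and the double bond is drawn trans, with the methyl group and C1 on opposite sides. Si6 has four bonds in the reactant: one to C1, two to hydrogens, and one to a six-membered pyridine ring, at the ring carbon opposite the nitrogen. No bond of that ring changes, and no bond to hydrogen changes anywhere in the molecule. No atom is gained or lost, so the two sides of the reaction are isomers. Within the carbon chain, C1-C9 rises to a double bond and C9-C5 drops to a single bond. The product `[CH2:1]=[CH:9][C@H:5](C)[SiH2:6]c1ccncc1` has a new Si6-C5 bond and a new terminal double bond between C9 and C1, with C1 now a methylene end. C5 bears silicon, the methyl group, a hydrogen and C9, four different groups, and it is a stereocentre drawn with one defined configuration. Counted from the reactant at its lowest located minimum: electronic energies, gas phase, geometries from B3LYP-D3(BJ)/def2-SVP throughout. 49.2 kcal/mol at B3LYP/def2-SVP, 48.8 kcal/mol at B3LYP-D3(BJ)/def2-SVP: this step's barrier moves by -0.4 kcal/mol between the two. The class's own record, 138 steps computed alike: a median move of -1.6 kcal/mol, eight of ten from -2.6 kcal/mol to -0.4 kcal/mol: this step lies at the upper edge of that span. What to allow for on a next step of this class computed alike: 1.2 kcal/mol around the barrier at B3LYP/def2-SVP with the class's median added, as in eight of ten or more of these steps. For this step the sum is 47.6 kcal/mol and the barrier at B3LYP-D3(BJ)/def2-SVP 48.8 kcal/mol: 1.2 kcal/mol apart, within the allowance; taken as it is, the barrier at B3LYP/def2-SVP misses that at B3LYP-D3(BJ)/def2-SVP by 0.4 kcal/mol; this step is one of the 138 steps counted.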